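The question: how high is the barrier of the step `O=[C:6]1[O:9][C@H:8]2[CH:11]=[CH:3][C@:5]1(C(F)(F)F)[C:10](C1CC1)=[CH:1]2>>O=[C:6]=[O:9].FC(F)(F)[c:5]1[cH:3][cH:11][cH:8][cH:1][c:10]1C1CC1`, and how does that figure vary with what is quoted? The bonds C5-C6 and C8-O9 have to break, and no bond has to form between atoms that stand apart in the reactant. Breaking them frees C6 and O9 as carbon dioxide, where O9-C6 rises to a double bond. The six carbons C5, C3, C11, C8, C1 and C10 remain as a benzene ring, with the trifluoromethyl group on C5 and the cyclopropyl group on the neighbouring C10. C5-C3, C5-C10, C11-C8 and C8-C1 gain double-bond character in that ring. The step drawn here, read from left to right, is a retro-Diels-Alder loss of carbon dioxide from the bicyclic adduct of a 2-pyrone and an alkyne.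

How high is the saddle point above the reactant? How does that height move from one kind of energy to the next, from one level to another, and into a continuum solvent?

Energies are given in electronic energy at ωB97M-V/def2-TZVP//B3LYP-D3(BJ)/def2-SVP in the gas phase, unless something else is named, and a barrier is counted from the reactant at its lowest located minimum. The calculation finds a barrier in electronic energy above the reactant at its lowest located minimum at ωB97M-V/def2-TZVP//B3LYP-D3(BJ)/def2-SVP in the gas phase that comes to 19.1 kcal/mol. Once zero-point energy enters, the step has a barrier in electronic energy with zero-point energy above the reactant at its lowest located minimum at ωB97M-V/def2-TZVP//B3LYP-D3(BJ)/def2-SVP in the gas phase that comes to 17.4 kcal/mol. Enthalpy is the next kind, with a barrier in enthalpy above the reactant at its lowest located minimum at ωB97M-V/def2-TZVP//B3LYP-D3(BJ)/def2-SVP in the gas phase that comes to 17.6 kcal/mol. Free energy comes next, and the harmonic treatment gives a barrier in free energy (harmonic, 1 atm) above the reactant at its lowest located minimum at ωB97M-V/def2-TZVP//B3LYP-D3(BJ)/def2-SVP in the gas phase that comes to 17.1 kcal/mol. The treatment of low modes after Grimme gives each vibration an entropy between that of a harmonic oscillator and that of a free rotor, closer to the rotor the softer the vibration, while zero-point energy and enthalpy stay harmonic. With those low modes the step shows a barrier in free energy (low modes after Grimme, 1 atm) above the reactant at its lowest located minimum at ωB97M-V/def2-TZVP//B3LYP-D3(BJ)/def2-SVP in the gas phase that comes to 17.2 kcal/mol. The standard state comes last among the kinds. The harmonic treatment then gives a barrier in free energy (harmonic, 1 M) above the reactant at its lowest located minimum at ωB97M-V/def2-TZVP//B3LYP-D3(BJ)/def2-SVP in the gas phase that comes to 17.1 kcal/mol. The low modes after Grimme give a barrier in free energy (low modes after Grimme, 1 M) above the reactant at its lowest located minimum at ωB97M-V/def2-TZVP//B3LYP-D3(BJ)/def2-SVP in the gas phase that comes to 17.2 kcal/mol.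

The geometries stay fixed for the next question, what other levels give. On the geometries optimised at B3LYP-D3(BJ)/def2-SVP, the saddle point's and those of the minima on both sides, the barrier in electronic energy above the reactant at its lowest located minimum in the gas phase comes to 14.2 kcal/mol at B3LYP-D3(BJ)/def2-SVP, 12.4 kcal/mol at B3LYP-D3(BJ)/def2-TZVP, 19.4 kcal/mol at M06-2X/def2-TZVP and 19.1 kcal/mol at ωB97M-V/def2-TZVP. Against the geometry's own level, in electronic energy in the gas phase, the change from B3LYP-D3(BJ)/def2-SVP to B3LYP-D3(BJ)/def2-TZVP//B3LYP-D3(BJ)/def2-SVP lowers the barrier, counted from the reactant at its lowest located minimum, by 1.8 kcal/mol. For the remaining comparison on that footing, in electronic energy in the gas phase, the change from B3LYP-D3(BJ)/def2-SVP to M06-2X/def2-TZVP//B3LYP-D3(BJ)/def2-SVP raises the barrier, counted from the reactant at its lowest located minimum, by 5.2 kcal/mol.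

The medium is the last variation. With one continuum model, going from the gas phase to a conductor-like polarizable continuum model of acetonitrile at B3LYP-D3(BJ)/def2-SVP, in electronic energy, lowers the barrier, counted from the reactant at its lowest located minimum, by 1.3 kcal/mol. With a second model of that solvent, going from the gas phase to the SMD (solvation model based on density) continuum model of acetonitrile at B3LYP-D3(BJ)/def2-SVP, in electronic energy, lowers the barrier, counted from the reactant at its lowest located minimum, by 1.2 kcal/mol. For the other solvent, going from the gas phase to a conductor-like polarizable continuum model of toluene at B3LYP-D3(BJ)/def2-SVP, in electronic energy, moves the barrier, counted from the reactant at its lowest located minimum, by 0.7 kcal/mol, which counts as about the same. Its second model completes the set: going from the gas phase to the SMD (solvation model based on density) continuum model of toluene at B3LYP-D3(BJ)/def2-SVP, in electronic energy, moves the barrier, counted from the reactant at its lowest located minimum, by 0.6 kcal/mol, which counts as about the same.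

Where does the step lead? The step has a reaction energy in electronic energy between the minima at the two ends of the path at B3LYP-D3(BJ)/def2-SVP in the gas phase that comes to -54.0 kcal/mol. It also has a reaction energy in electronic energy between the minima at the two ends of the path at ωB97M-V/def2-TZVP//B3LYP-D3(BJ)/def2-SVP in the gas phase that comes to -48.0 kcal/mol.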